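`C/[N:5]=[N+:8](\C)[N-:2]C1CC1.C[C:6]#[C:7]Br`

The ring of reacting atoms at the saddle point holds five atoms, N5, N8, N2, C7 and C6, in the reaction `C/[N:5]=[N+:8](\C)[N-:2]C1CC1.C[C:6]#[C:7]Br>>C[N:5]1[N:8](C)[N:2](C2CC2)[C:7](Br)=[C:6]1C`. The step drawn here, read from left to right, is a 1,3-dipolar cycloaddition of an azimine to an alkyne.

The azimine is a chain of three nitrogen atoms. N5, at one end, carries a methyl group and is drawn with a double bond to N8. N8, the middle atom of the chain, carries a second methyl group and the formal positive charge. N2, at the other end, carries a cyclopropyl group, a ring of three carbon atoms, and the formal negative charge. The alkyne consists of C6 and C7, joined by a triple bond, with a methyl group on C6 and a bromine atom on C7.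

The two ends of the nitrogen chain are the atoms that bond to the alkyne, and the labels fix the pairing: N5 meets the methyl-bearing carbon C6, and N2 meets the bromine-bearing carbon C7. Two bonds form, N5-C6 and N2-C7. N5-N8 drops to a single bond, and C6-C7 drops to a double bond. N8-N2 is drawn as a single bond on both sides of the arrow. The drawing fixes these connections and leaves their timing open. The methyl groups, the cyclopropyl group and the bromine atom stay on the atoms that carry them in the reactants.

The product `CC1=C(Br)N(C2CC2)N(C)N1C` contains a new five-membered ring of three nitrogen atoms and two carbon atoms. It is drawn with no formal charges, and each of its three nitrogen atoms now bears two ring bonds and one substituent.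

B3LYP-D3(BJ)/def2-SVP, gas phase, for energies, geometries and harmonic frequencies alike; in this class two molecules meet at the saddle point, and both barriers count from the separated molecules. Added here is the change in zero-point energy, the energy that a molecule's vibrations keep even at absolute zero. A correction of +1.2 kcal/mol leads from 11.7 kcal/mol in electronic energy to 12.9 kcal/mol with zero-point energy. Over 338 counted reactions of the class: a median of +1.0 kcal/mol, +0.7 kcal/mol to +1.3 kcal/mol for four in five. For a further reaction of the class: its electronic barrier plus 1.0 kcal/mol, margin 0.3 kcal/mol: enough in at least four of five counted reactions. For this reaction the sum is 12.7 kcal/mol, the computed barrier 12.9 kcal/mol: a gap of 0.2 kcal/mol, inside the margin.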